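Notes for later, drawing first: `COC(=O)[N-:3][N+:5](C)=[CH2:4].N#CC[CH:8]=[CH2:2]>>COC(=O)[N:3]1[N:5](C)[CH2:4][CH2:2][C@@H:8]1CC#N`.

Groups on the left-hand molecule: N3 carries the formal negative charge and the methoxycarbonyl group. Bonded to it stands N5, with the formal positive charge, a methyl group and a double bond to C4. C4 is a plain methylene end with two hydrogens and no substituent. So the reacting part of this molecule is a chain of three atoms, N3, N5 and C4, with a nitrogen in the middle.

Groups on the right-hand molecule: the double bond joins C8 and C2. C2 is a terminal methylene with two hydrogens. C8 has one hydrogen and the cyanomethyl group, so a methylene stands between C8 and the cyano group. The cyano group appears in none of the bond changes.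

Now the ends. The chain offers N3 and C4, the double bond offers C8 and C2, and the drawing pairs them: the C4-C2 bond forms, methylene to methylene, and the N3-C8 bond forms, the nitrogen with the ester group to the carbon with the cyanomethyl group. That makes two new bonds. C4-N5 drops to a single bond, and C2-C8 drops to a single bond. The formal charges on N3 and N5 are gone in the product, which is neutral at each atom as drawn.

The product has a ring of five atoms: N3, N5, C4, C2 and C8. The two nitrogens stay bonded to each other, the ester group stays on N3 and the methyl group on N5. C8 now has four different substituents and is a stereocentre.

The saddle point in these notes has the endo shape. Next question: how high is the barrier to it?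

Energies are electronic, at B3LYP-D3(BJ)/def2-SVP; the barrier is counted from the complex of the two partners; each number in a solvent rests on single points at the gas-phase geometries and is set against the gas phase; 0.5 kcal/mol or less counts as about the same. This step has a barrier of 7.5 kcal/mol in the gas phase. With the conductor-like model, acetonitrile raises the barrier by 1.4 kcal/mol; toluene raises it by 0.7 kcal/mol. With SMD, acetonitrile raises the barrier by 1.3 kcal/mol; toluene raises it by 0.5 kcal/mol: the second counts as about the same as in the gas phase. For each solvent the two continuum models, the conductor-like one and SMD, give barriers within 0.5 kcal/mol of each other. By charge is meant the IAO charge.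

The labelled atoms are N3, N5, C4, C2 and C8 as drawn: at them the C4-C2 and N3-C8 bonds form, and C4-N5 and C2-C8 each drop to a single bond. The labelled atoms bear 0.17 e less charge, whatever its sign, at the transition state than at the reactant end of the path. Take 100 steps computed alike whose labelled atoms bear over 0.10 e less charge, signs aside, at the transition state: acetonitrile in the conductor-like model lowers the barrier in 31 of them, leaves it about the same in 36 and raises it in 33; this step is among the 33 with the higher barrier; in SMD acetonitrile raises this step's barrier.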